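Which groups sit on or next to the reacting atoms of this step, `C[Si](C)(C)O[C:2]([CH:3]=[CH2:4])=[CH2:1].[CH2:9]=[S:8]>>C[Si](C)(C)O[C:2]1=[CH:3][CH2:4][CH2:9][S:8][CH2:1]1`?

As drawn, from left to right, this step is a hetero-Diels-Alder reaction of a diene with a thiocarbonyl compound.

The diene `[CH2:4]=[CH:3][C:2](=[CH2:1])O[Si](C)(C)C` ends in two methylene carbons, C1 and C4. C2, next to C1, bears a trimethylsilyloxy group, while C3, next to C4, bears a single hydrogen. The thiocarbonyl compound `[CH2:9]=[S:8]` carries only hydrogens on C9, and S8 has no substituent.

Which atoms of the two molecules are joined? Two bonds form and none breaks. C4-C9 forms, a new bond between a methylene end of the diene and the thiocarbonyl carbon. C1-S8 forms, a new bond that places sulfur on the methylene carbon next to the oxygen-bearing C2.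

What becomes of the double bonds of the two reactants? C2-C1 drops to a single bond. C4-C3 drops to a single bond, and C9-S8 drops to a single bond. C3-C2 rises to a double bond.

What stands on the product side? A single molecule, `C[Si](C)(C)O[C:2]1=[CH:3][CH2:4][CH2:9][S:8][CH2:1]1`, which is a six-membered ring holding one sulfur atom. S8 is bonded there to two carbons, C1 and C9, where in the thiocarbonyl compound it had one carbon partner.

In this class two molecules become one; a reaction energy here is the product side's energy less the reactant side's, taken between the separate, relaxed molecules of the two sides; energies, geometries and harmonic frequencies alike come from B3LYP-D3(BJ)/def2-SVP, gas phase; each species counts as an ideal gas at 1 atm, 298.15 K; what is called the entropy term is minus the temperature times the change of entropy: plus where entropy is lost, minus where it is gained.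

For this step the calculation gives a reaction energy of -45.8 kcal/mol in electronic energy and of -27.8 kcal/mol in free energy: its correction is +18.0 kcal/mol.

+14.2 kcal/mol is the entropy term by itself: two freely moving molecules have become one, which trades translation and rotation for vibration; the rest of the correction, +3.8 kcal/mol, is zero-point energy and thermal enthalpy.

Over all 30,148 computed steps in which two molecules become one, whatever their class, none larger than 28 non-hydrogen atoms, the corrections have their median at +18.1 kcal/mol; +16.0 kcal/mol to +19.8 kcal/mol holds four in five; for a similar step of a class not counted here the rule by the count of molecules says: add 18.1 kcal/mol to its electronic reaction energy; margin 2.1 kcal/mol. That count is mostly of cycloadditions, though, and a whole class of any kind can lie outside its margin, often at about 15 kcal/mol.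

Among 160 counted steps of this class the median correction is +17.9 kcal/mol; +16.9 kcal/mol to +18.9 kcal/mol holds four in five; this step lies inside that range.

The class's own rule puts the reaction energy in free energy of a further step of the class at its electronic reaction energy plus 17.9 kcal/mol, margin 1.0 kcal/mol, that range's farthest reach from its median, which covers at least four in five of the counted steps; what the margin covers is the correction's spread, not the error of a reaction energy.

On this step, by the count of molecules alone, -45.8 kcal/mol plus 18.1 kcal/mol gives -27.7 kcal/mol, which lies 0.1 kcal/mol from the computed -27.8 kcal/mol: inside the count's margin of 2.1 kcal/mol.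

Worked with the class's median, -45.8 kcal/mol plus 17.9 kcal/mol comes to -27.9 kcal/mol, which lies 0.1 kcal/mol from the computed -27.8 kcal/mol, inside the class's margin of 1.0 kcal/mol; here the two rules come equally near.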